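Question: for the addition of `C=CC[N:6]=[N+:7]=[N-:9]` to `[CH2:1]=[C:3](C)C`, how does the computed barrier differ from one level of theory to another when the structures are kept as optimised at one level?

The bonds change in a ring of five atoms at the saddle point, made up of N6, N7 and N9 of the azide and C1 and C3 of the alkene. The labelled reaction is `C=CC[N:6]=[N+:7]=[N-:9].C[C:3](C)=[CH2:1]>>C=CC[N:6]1[N:7]=[N:9][CH2:1][C:3]1(C)C`. In the azide `C=CC[N:6]=[N+:7]=[N-:9]`, N6 carries the allyl group, N7 is the central nitrogen with the formal positive charge, and N9 is the terminal nitrogen with the formal negative charge. In the alkene `C[C:3](C)=[CH2:1]`, C3 carries the two methyl groups and C1 is the methylene end. Two bonds form: N6-C3 is a new bond, and N9-C1 is a new bond. In the same step N6-N7 drops to a single bond and C3-C1 drops to a single bond. The product `C=CCN1N=NCC1(C)C` holds these atoms in a ring of five members, with the allyl group still on nitrogen and the two methyl groups on the neighbouring carbon.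

The saddle point and the minima on both sides were optimised at B3LYP-D3(BJ)/def2-SVP in the gas phase; every other level enters as a single point on those structures. Two things are open. What does going from the geometry's own level to each other level do to the barrier? And how high is the barrier at each of them?

An energy needs a convention before it can be read: barriers are counted from the separated molecules; unless something else is named they are given in electronic energy, in the gas phase, at B3LYP-D3(BJ)/def2-SVP.

The shifts come before the barriers. To begin inside the geometry's own level, at B3LYP-D3(BJ)/def2-SVP, in electronic energy, the D3(BJ) dispersion term lowers the barrier, counted from the separated molecules, by 8.2 kcal/mol. With the same functional name and another basis set, set against B3LYP-D3(BJ)/def2-SVP, B3LYP/6-31G(d)//B3LYP-D3(BJ)/def2-SVP raises the barrier, counted from the separated molecules, by 7.5 kcal/mol, both in electronic energy in the gas phase (this shift includes the effect of dropping the dispersion correction). Turning to the next functional in the series, set against B3LYP-D3(BJ)/def2-SVP, PBE0-D3(BJ)/def2-SVP//B3LYP-D3(BJ)/def2-SVP moves the barrier, counted from the separated molecules, by 0.1 kcal/mol, which counts as about the same, both in electronic energy in the gas phase. For the third functional with its Pople-type basis set, set against B3LYP-D3(BJ)/def2-SVP, ωB97X-D/6-311+G(d,p)//B3LYP-D3(BJ)/def2-SVP raises the barrier, counted from the separated molecules, by 5.8 kcal/mol, both in electronic energy in the gas phase. With its other basis set, set against B3LYP-D3(BJ)/def2-SVP, ωB97X-D/def2-TZVP//B3LYP-D3(BJ)/def2-SVP raises the barrier, counted from the separated molecules, by 8.8 kcal/mol, both in electronic energy in the gas phase.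

Now the heights themselves, level by level: the barrier in electronic energy above the separated molecules in the gas phase, always with the saddle point and the minima on both sides as optimised at B3LYP-D3(BJ)/def2-SVP, comes to 14.1 kcal/mol at B3LYP-D3(BJ)/def2-SVP, 21.6 kcal/mol at B3LYP/6-31G(d), 22.2 kcal/mol at B3LYP/def2-SVP, 14.0 kcal/mol at PBE0-D3(BJ)/def2-SVP, 19.9 kcal/mol at ωB97X-D/6-311+G(d,p) and 22.8 kcal/mol at ωB97X-D/def2-TZVP.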